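`C/[N:7]=[C:3](\C)[O:1][c:2]1ccccc1Br`

I have to make C2-N7 and break C2-O1. Those two bonds go on my list, one forming and one breaking. Here is the step as drawn: `C/[N:7]=[C:3](\C)[O:1][c:2]1ccccc1Br>>C[N:7]([C:3](C)=[O:1])[c:2]1ccccc1Br`. The step drawn here, read from left to right, is a Chapman rearrangement.

I read the left side now. The molecule holds one six-membered carbon ring with a bromine on it. C2 is a carbon of that ring, and it is bonded to O1. The bromine stands on the ring carbon next to C2. O1 links the ring to C3. C3 carries a methyl group and is double-bonded to N7. N7 carries the other methyl group.

Now the right side. C2 is bonded to N7. N7 holds three groups: the ring, its methyl group and C3. C3 is double-bonded to O1 and keeps its methyl group. So the ring has moved from O1 to N7, and C2 trades O1 for N7. Nothing has left and nothing has joined.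

I count the bonds at the two heteroatoms. O1 starts with two single bonds and ends with one double bond. N7 starts with a double bond and a single bond and ends with three single bonds. O1-C3 rises to a double bond. C3-N7 drops to a single bond.

What is open is the height of the pass and its place on the path. Numbers come next, with their conventions. Throughout, energies are given in electronic energy at B3LYP-D3(BJ)/def2-SVP in the gas phase, unless something else is named, and a barrier is counted from the minimum at the reactant end of the path. Also, the bond orders are of Wiberg's kind, in the IAO basis.

I look at C2-N7 and C2-O1 on the climb. At 26% of the stretch of the path in which the bonds change the electronic energy at B3LYP-D3(BJ)/def2-SVP in the gas phase is 31.2 kcal/mol above the minimum at the reactant end of the path, with C2-N7 at 1.99 Å (bond order 0.23), C2-O1 at 1.49 Å (0.84).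

Where does the transition state lie? The transition state lies at 48% of the stretch of the path in which the bonds change.

How high does it stand? The calculation finds a barrier of 38.6 kcal/mol in electronic energy above the minimum at the reactant end of the path at B3LYP-D3(BJ)/def2-SVP in the gas phase. Beside that stands a barrier of 39.2 kcal/mol in electronic energy above the minimum at the reactant end of the path at ωB97M-V/def2-TZVP//B3LYP-D3(BJ)/def2-SVP in the gas phase.

How far have C2-N7 and C2-O1 come at that point? The two forming and breaking bonds have made 46% of their change in bond order at the transition state, on average: by that measure (under 40% early, over 60% late) it is central; where it lies on the way, in per cent of the stretch, is another measure. Along the path the bonds change in one stage.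

I return to C2-N7 and C2-O1 beyond the pass. At 99% of the stretch of the path in which the bonds change the electronic energy at B3LYP-D3(BJ)/def2-SVP in the gas phase is 4.1 kcal/mol above the minimum at the reactant end of the path, with C2-N7 at 1.48 Å (bond order 0.95), C2-O1 at 2.17 Å (0.06).

The point at 99% of that stretch is not the path's end: its energy stands 22.0 kcal/mol above the minimum at the product end of the path. The step comes out with a -17.9 kcal/mol reaction energy in electronic energy between the minima at the two ends of the path at B3LYP-D3(BJ)/def2-SVP in the gas phase.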